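Start with the ring as drawn. The reactant `c1c[cH:6][n:3]cn1` is a six-membered ring with two ring nitrogens. C6 is a ring carbon that carries the hydrogen H6, and its direct neighbour in the ring is the nitrogen N3, which bears no hydrogen. The other ring nitrogen sits two atoms beyond N3, with one carbon between them. In the product `c1c[c-:6][nH+:3]cn1` the hydrogen has moved across one ring edge. C6-H6 breaks and N3-H6 forms, which leaves a formal negative charge on C6 and a formal positive charge on N3. No second molecule takes part. H6, C6 and N3 make up a ring of three atoms at the transition state.

What would one expect from these drawings alone? The forecaster reasoned that the hydrogen would be shared between two atoms already bonded to each other, with poor overlap for the moving hydrogen. It reasoned that the product should lie high above the reactant, since the carbon is left divalent and charges are separated, so the barrier should be higher still. The forecaster argued that such a costly step should have a transition state resembling the product, with the hydrogen almost seated on nitrogen. It expected the stretching of the bond to carbon to come earlier and the closing of the distance to nitrogen to come mostly afterwards. The forecaster thought that nothing pointed to a hidden intermediate, so a single pass over one saddle was expected.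

Now the path itself, from the reactant end. Two conventions are needed: what follows is electronic energy at B3LYP-D3(BJ)/def2-SVP in the gas phase wherever nothing else is named, with each barrier counted from the minimum at the reactant end of the path. Also, by bond order is meant the Wiberg bond order in the IAO basis, by charge the IAO charge.

The place to look is the small triangle, where H6 stands relative to C6 and N3. In the calculation, at 3% of the stretch of the path in which the bonds change the electronic energy at B3LYP-D3(BJ)/def2-SVP in the gas phase is 56.3 kcal/mol above the minimum at the reactant end of the path, with N3-H6 at 1.50 Å (bond order 0.05), C6-H6 at 1.16 Å (0.86).

The next question is how high the top of the path lies. The calculation gives a barrier of 87.8 kcal/mol in electronic energy above the minimum at the reactant end of the path at B3LYP-D3(BJ)/def2-SVP in the gas phase. On the same geometries, the second method gives a barrier of 87.9 kcal/mol in electronic energy above the minimum at the reactant end of the path at ωB97M-V/def2-TZVP//B3LYP-D3(BJ)/def2-SVP in the gas phase. On the height, the blind forecast of 72.0 kcal/mol for the barrier in electronic energy above the minimum at the reactant end of the path at B3LYP-D3(BJ)/def2-SVP in the gas phase came out 15.8 kcal/mol too low.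

Where along the bond changes does that top sit? According to the calculation, the transition state comes at 53% of the stretch of the path in which the bonds change. On the position, the blind forecast that the transition state would be late does not hold: judged by how far the bond changes have come, the transition state is central.

How do the two bonds share the work? The calculation finds that C6-H6 is half changed at 46% of the stretch of the path in which the bonds change, and that N3-H6 is half changed at 52% of that stretch. On the sequence, the blind forecast that C6-H6 would change before N3-H6 along the path has the numbers leaning in its favour: they put C6-H6 ahead, though not by enough on every measure for a firm call.

Does anything interrupt the path between its two ends? On its shape, the forecast that the path would run in one stage holds: the path has a single stage.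

What remains is to look at the triangle again at the product end, with H6 now on the nitrogen side. There the calculation finds that at 98% of the stretch of the path in which the bonds change the electronic energy at B3LYP-D3(BJ)/def2-SVP in the gas phase is 66.9 kcal/mol above the minimum at the reactant end of the path, with N3-H6 at 1.03 Å (bond order 0.81), C6-H6 at 1.66 Å (0.04).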